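`C[CH3:9].[H]/[N:1]=[NH+:8]\[C-:4]=C`

C9-C4 and N1-H9 have to be made and C9-H9 has to be broken in `C[CH3:9].[H]/[N:1]=[NH+:8]\[C-:4]=C>>C=[C:4]([NH:8][NH2:1])[CH2:9]C`: how high is the barrier of this step, how far is it corrected, and what margin goes with a further step of its class? A carbon-carbon bond forms, a hydrogen-nitrogen bond forms, a carbon-hydrogen bond breaks and a nitrogen-nitrogen double bond becomes a single bond: this pattern the step shares with the other members of its class, steps that start from two molecules, all from a public data set, all recomputed at one level. For the class it counts which bonds change and which of them share an atom, nothing else in the molecules; no member has more than 9 non-hydrogen atoms.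

One molecule, `C[CH3:9]`, is ethane: two carbons joined by a single bond, each bearing three hydrogens. C9 is one of these carbons, H9 is one of its hydrogens, and the other carbon stands on C9 as a methyl group. The other molecule, `[H]/[N:1]=[NH+:8]\[C-:4]=C`, is an open chain of N1, N8, C4 and a terminal methylene carbon. N1 bears one hydrogen and is joined to N8 by a double bond. N8 bears one hydrogen and a formal positive charge, and it is joined to C4 by a single bond. C4 bears no hydrogen and has a formal negative charge, and it is joined to the methylene carbon by a double bond. The two formal charges stand on neighbouring atoms, and the molecule as a whole is neutral. In the step, C9-H9 breaks, C9-C4 forms as a new bond, N1-H9 forms as a new bond, and N8-N1 drops to a single bond. In the product, `C=[C:4]([CH2:9]C)[NH:8][NH2:1]`, C4 now bears the ethyl group that contains C9, N1 bears two hydrogens, and N8 and C4 are uncharged as drawn.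

In this class two molecules meet at the saddle point; its barriers here are measured from the separated molecules, at B3LYP-D3(BJ)/def2-SVP, on that level's own geometries and harmonic frequencies, each gas ideal at 1 atm, 298.15 K. To reach a free energy of activation the electronic barrier is corrected for zero-point energy, for thermal enthalpy and, through minus the temperature times its change, for entropy. This step's barrier: 27.7 kcal/mol in electronic energy, 36.9 kcal/mol in free energy; the correction is +9.2 kcal/mol. Taken alone the entropy term amounts to +11.1 kcal/mol; joining two freely moving molecules into one unit at the saddle point trades translation and rotation for vibration. Among 36 steps of this class the correction runs from +8.4 kcal/mol to +10.7 kcal/mol in four cases of five, with +9.2 kcal/mol as its median; the step told here lies inside that range. A margin of 1.5 kcal/mol around the electronic barrier plus 9.2 kcal/mol took in at least four in five of these steps: keep it for a further step. Here: 36.9 kcal/mol by the sum, 36.9 kcal/mol by the calculation: 0.0 kcal/mol apart, inside the margin.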